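`CO/[CH:3]=[CH:2]/[CH:7]=[CH:8]/C.FC(F)(F)[CH:9]=[O:5]>>CO[C@@H:3]1[CH:2]=[CH:7][C@H:8](C)[C@@H:9](C(F)(F)F)[O:5]1`

`CO/[CH:3]=[CH:2]/[CH:7]=[CH:8]/C.C[CH:9]=[O:5]>>CO[C@@H:3]1[CH:2]=[CH:7][C@H:8](C)[C@@H:9](C)[O:5]1`

Read from left to right, both reactions drawn here are of one class: each is a hetero-Diels-Alder reaction of a diene with a heterodienophile.

Both reactions start from one diene, a four-carbon chain with a methoxy group on C3 and a methyl group on C8. Its double bonds are C2-C3 and C8-C7, and C7-C2 is the single bond that joins them. The partner in each reaction is an aldehyde with the carbonyl bond C9-O5 and a hydrogen on C9. In the trifluoromethyl member and the methyl member alike, two bonds form: C8-C9 and C3-O5. No bond breaks completely as drawn. C2-C3, C8-C7 and C9-O5 each drop to a single bond, and C7-C2 rises to a double bond. The one group that is changed stands on C9. The trifluoromethyl member has a trifluoromethyl group there, with trifluoroacetaldehyde as its aldehyde, and the methyl member has a methyl group there, with acetaldehyde as its aldehyde. C9 is itself a reacting atom, and the changed group sits directly on this carbon, which gains a bond to C8. Each product is a six-membered ring of C3, C2, C7, C8, C9 and O5. In this ring, C3 carries the methoxy group and is bonded to the ring oxygen O5, and C8 keeps its methyl group.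

All barriers here are electronic energies from one level, B3LYP-D3(BJ)/def2-SVP; both media use one set of geometries, optimised in the gas phase; no lower barrier is named where the two lie within 1.0 kcal/mol; a barrier means, for both members, the height above the separated molecules. The members are compared by their exo transition states, and the endo ones are left out.

For the trifluoromethyl member the barrier in the gas phase is 5.1 kcal/mol, for the methyl member it is 18.6 kcal/mol; the gap is 13.5 kcal/mol, and the lower barrier is the trifluoromethyl member's.

In a conductor-like polarizable continuum model of toluene the barrier is 5.5 kcal/mol for the trifluoromethyl member and 19.4 kcal/mol for the methyl member; the trifluoromethyl member's is the lower by 13.9 kcal/mol.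

Set against the gas phase, the conductor-like model of toluene moves the trifluoromethyl member's barrier by +0.4 kcal/mol and the methyl member's by +0.8 kcal/mol; taken as the methyl member's barrier less the trifluoromethyl member's, the gap is +13.5 kcal/mol in the gas phase and +13.9 kcal/mol in the conductor-like model of toluene, a move of 0.4 kcal/mol.

Across 507 counted pairs of 515 reactions in this class, a gap moves by 0.3 kcal/mol in the median where a barrier moves by 0.5 kcal/mol (sizes alone), and by 0.7 kcal/mol or less in eight pairs of ten; among the 355 pairs with a called gap in the gas phase the order is the same in the conductor-like model of toluene for 337, the other way round for none and too close to call for 18; this pair is among those counted.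

As for a further pair of this class, the gap in the gas phase stands for the gap in the conductor-like model of toluene, give or take 0.7 kcal/mol in eight cases of ten; a barrier by itself moves by 0.5 kcal/mol in the median, more than a gap (0.3 kcal/mol) but less than twice as far; none of these numbers says how accurate the continuum model is.

Worked on this pair: a move of 0.4 kcal/mol, within the allowance of 0.7 kcal/mol; the order of the two holds, with the trifluoromethyl member the lower in the gas phase as in the conductor-like model of toluene.

How often such an estimate holds was counted on some computed cases of the class; for further cases it may hold less often.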